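Formamide and ethenamine combine into a single molecule: `N[CH:4]=[O:3].C=[CH:7][NH2:5]>>C=[CH:7][O:3][CH:4](N)[NH2:5]`. How high is the barrier of this step, and how long are C4-N5, O3-C7 and N5-C7 at the transition state? Energies are given in electronic energy at B3LYP-D3/TZVP in the gas phase, unless something else is named, and a barrier is counted from the separate reactants, each as the data set optimised it on its own. The energies are the RGD1 data set's own, at B3LYP-D3/TZVP; the set assigned the saddle point to this reaction with a trained classifier and reports no path followed from it at a DFT level; bond orders and charges are ours, at B3LYP-D3(BJ)/def2-SVP on the data set's geometries.

Which bonds change? In the reactants, C4 is the carbonyl carbon of `N[CH:4]=[O:3]`, drawn with a double bond to O3, and N5 is the amino nitrogen of `C=[CH:7][NH2:5]`, bonded to the vinyl carbon C7. In the product `C=[CH:7][O:3][CH:4](N)[NH2:5]`, N5 sits on C4 and O3 sits on C7. So C4-N5 forms, O3-C7 forms, and N5-C7 breaks. C4-O3 drops to a single bond. The amino group and the oxygen have exchanged places on the vinyl carbon, and the terminal carbon-carbon double bond is drawn the same on both sides.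

What shape does the saddle point have? The four atoms C4, O3, C7 and N5 are each tied to two of the others by a changing bond, so they close a ring of four atoms. In that ring N5 holds on to C7 and to C4, and C7 holds on to N5 and to O3. How long are the three forming and breaking bonds there? The calculation gives C4-N5 at 1.52 Å and O3-C7 at 1.73 Å and N5-C7 at 1.71 Å at the transition state.

How far has each bond come? For this, bond orders are Wiberg bond orders in the IAO basis and charges are IAO charges, at B3LYP-D3(BJ)/def2-SVP on the data set's geometries. On the new bond to nitrogen, C4-N5 stands at 83% of its change in bond order at the transition state. On the other two, O3-C7 stands at 52% of its change in bond order, and N5-C7 stands at 45% of its change in bond order. Of the two new bonds, at the transition state, C4-N5 is further along than O3-C7. The carbonyl bond inside the ring shows a C4-O3 bond order of 1.07 at the transition state.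

Where does the saddle point stand between the two sides? On average, the three forming and breaking bonds have made 60% of their change in bond order on average, and the transition state is late.

How high is the climb into this four-membered ring? The calculation gives a 66.8 kcal/mol barrier in electronic energy at B3LYP-D3/TZVP in the gas phase (above the separate reactants, each as the data set optimised it on its own).

What does the product side look like in energy? The calculation gives a reaction energy of 9.8 kcal/mol in electronic energy at B3LYP-D3/TZVP in the gas phase (between the molecules of the two sides, each as the data set optimised it on its own). For the way back it gives a 57.0 kcal/mol reverse barrier in electronic energy at B3LYP-D3/TZVP in the gas phase (above the product as the data set optimised it on its own).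

The answer: a barrier of 66.8 kcal/mol in electronic energy at B3LYP-D3/TZVP in the gas phase (above the separate reactants, each as the data set optimised it on its own); C4-N5 at 1.52 Å and O3-C7 at 1.73 Å and N5-C7 at 1.71 Å at the transition state.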